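In `C/[CH:8]=[N+:2](/C)[O-:7]`, C8 carries a methyl group and one hydrogen, N2 carries a second methyl group and bears a formal positive charge, and O7 bears a formal negative charge. In `CCC(=O)[C:5](C)=[CH2:3]`, C3 is a bare methylene end, while C5 carries a methyl group and a propanoyl group. The whole step is written `C/[CH:8]=[N+:2](/C)[O-:7].CCC(=O)[C:5](C)=[CH2:3]>>CCC(=O)[C@:5]1(C)[O:7][N:2](C)[C@H:8](C)[CH2:3]1`. The step drawn here, read from left to right, is a 1,3-dipolar cycloaddition of a nitrone to an alkene. Two bonds form, C8-C3 and O7-C5, and a five-membered ring closes in the drawn product, with the ring atoms C8, N2, O7, C5 and C3. C8-N2 drops to a single bond, and C3-C5 drops to a single bond. In the product, C5 holds O7, C3, the methyl group and the propanoyl group, and C8 holds N2, C3, the methyl group and one hydrogen; the formal charges on N2 and O7 are gone.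

The saddle point and the minima on both sides were optimised at B3LYP-D3(BJ)/def2-SVP, and the transition state located there is exo, with the propanoyl carbonyl group s-cis to the reacting C3-C5 double bond. How high does the saddle point stand above the separated molecules, and what is the energy of the whole step? Unless something else is named, an energy here is an electronic energy at B3LYP-D3(BJ)/def2-SVP in the gas phase and a barrier is counted from the separated molecules. For this saddle point the calculation gives a barrier of 5.0 kcal/mol at B3LYP-D3(BJ)/def2-SVP in the gas phase, in electronic energy, above the separated molecules. Beside it stands a reaction energy of -31.4 kcal/mol at B3LYP-D3(BJ)/def2-SVP in the gas phase, in electronic energy, between the separate, relaxed molecules of the two sides.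

Every other level is a single point on those same geometries. What does each one give, and how large is the shift against the level of the geometry? The first single point yields a barrier of 15.0 kcal/mol at B3LYP/6-31G(d)//B3LYP-D3(BJ)/def2-SVP in the gas phase, in electronic energy, above the separated molecules. Its companion for the whole step is a reaction energy of -24.5 kcal/mol at B3LYP/6-31G(d)//B3LYP-D3(BJ)/def2-SVP in the gas phase, in electronic energy, between the separate, relaxed molecules of the two sides. From B3LYP-D3(BJ)/def2-SVP to B3LYP/6-31G(d)//B3LYP-D3(BJ)/def2-SVP the barrier, counted from the separated molecules, rises by 10.0 kcal/mol; both barriers are in electronic energy in the gas phase.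

The two remaining single points share one functional and differ in basis set. The first of this pair yields a barrier of 11.6 kcal/mol at ωB97X-D/6-311+G(d,p)//B3LYP-D3(BJ)/def2-SVP in the gas phase, in electronic energy, above the separated molecules. For the whole step it comes with a reaction energy of -33.3 kcal/mol at ωB97X-D/6-311+G(d,p)//B3LYP-D3(BJ)/def2-SVP in the gas phase, in electronic energy, between the separate, relaxed molecules of the two sides. From B3LYP-D3(BJ)/def2-SVP to ωB97X-D/6-311+G(d,p)//B3LYP-D3(BJ)/def2-SVP the barrier, counted from the separated molecules, rises by 6.6 kcal/mol; both barriers are in electronic energy in the gas phase. The second of the pair yields a barrier of 13.9 kcal/mol at ωB97X-D/def2-TZVP//B3LYP-D3(BJ)/def2-SVP in the gas phase, in electronic energy, above the separated molecules. For the whole step it comes with a reaction energy of -31.4 kcal/mol at ωB97X-D/def2-TZVP//B3LYP-D3(BJ)/def2-SVP in the gas phase, in electronic energy, between the separate, relaxed molecules of the two sides. From B3LYP-D3(BJ)/def2-SVP to ωB97X-D/def2-TZVP//B3LYP-D3(BJ)/def2-SVP the barrier, counted from the separated molecules, rises by 8.9 kcal/mol; both barriers are in electronic energy in the gas phase.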